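`CC(=O)N(C)[C:6]1=[C:8](C(F)(F)F)[C@@H:3]2CC[C@H:2]1[C:1]2=[O:5]`

Note to self, for when I come back to this step. Look at the drawn groups before anything else. The carbonyl carbon C1, double-bonded to O5, bridges C2 and C3, and each of those two ring carbons carries one hydrogen. C2 is bonded to C6 and C3 to C8, and C6 and C8 share the one carbon-carbon double bond of the reactant. C6 bears an amide nitrogen with a methyl group and an acetyl group on it, and C8 bears the trifluoromethyl group. Two methylene groups form the other link between C2 and C3. So the substituents sit one atom away from the carbons that hold C1.

The reaction as drawn: `CC(=O)N(C)[C:6]1=[C:8](C(F)(F)F)[C@@H:3]2CC[C@H:2]1[C:1]2=[O:5]>>CC(=O)N(C)[C:6]1=[CH:2]CC[CH:3]=[C:8]1C(F)(F)F.[C-:1]#[O+:5]`. Reading across the arrow, C3-C1 and C2-C1 break, and C1 leaves with O5 as a separate molecule. C3-C8 and C6-C2 each rise to a double bond, C1-O5 rises to a triple bond, and C8-C6 drops to a single bond. What stays behind is a six-membered ring with two double bonds, with the amide nitrogen still on C6 and the trifluoromethyl group still on C8. As drawn, from left to right, this step is a cheletropic loss of carbon monoxide from a cyclic ketone to a diene.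

The saddle point and the minima on both sides of it were optimised at B3LYP-D3(BJ)/def2-SVP, and those structures stay in place for everything below. Each other level is a single point on them. Two things are open. How high does the saddle point stand above the reactant at each level? And what does the reaction energy come to at each?

For the energies, what follows is electronic energy at B3LYP-D3(BJ)/def2-SVP in the gas phase wherever nothing else is named, with each barrier counted from the reactant at its lowest located minimum. The computed saddle point of this step comes with a 37.3 kcal/mol barrier in electronic energy above the reactant at its lowest located minimum at B3LYP-D3(BJ)/def2-SVP in the gas phase. The whole step carries a 14.6 kcal/mol reaction energy in electronic energy between the separate, relaxed molecules of the two sides at B3LYP-D3(BJ)/def2-SVP in the gas phase.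

Next comes a level that keeps the functional name of the optimisation and swaps the basis set. The saddle point now carries a 35.9 kcal/mol barrier in electronic energy above the reactant at its lowest located minimum at B3LYP-D3(BJ)/6-31G(d)//B3LYP-D3(BJ)/def2-SVP in the gas phase. For the whole step the calculation has a 14.8 kcal/mol reaction energy in electronic energy between the separate, relaxed molecules of the two sides at B3LYP-D3(BJ)/6-31G(d)//B3LYP-D3(BJ)/def2-SVP in the gas phase. Set against B3LYP-D3(BJ)/def2-SVP, B3LYP-D3(BJ)/6-31G(d)//B3LYP-D3(BJ)/def2-SVP lowers the barrier, counted from the reactant at its lowest located minimum, by 1.4 kcal/mol, both in electronic energy in the gas phase.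

Then the basis set of that last level stays and only the functional's name is shortened. Here the saddle point comes with a 37.0 kcal/mol barrier in electronic energy above the reactant at its lowest located minimum at B3LYP/6-31G(d)//B3LYP-D3(BJ)/def2-SVP in the gas phase. The whole step now stands at a 10.6 kcal/mol reaction energy in electronic energy between the separate, relaxed molecules of the two sides at B3LYP/6-31G(d)//B3LYP-D3(BJ)/def2-SVP in the gas phase. Set against B3LYP-D3(BJ)/def2-SVP, B3LYP/6-31G(d)//B3LYP-D3(BJ)/def2-SVP moves the barrier, counted from the reactant at its lowest located minimum, by 0.3 kcal/mol, which counts as about the same, both in electronic energy in the gas phase.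

The final level differs from the one used for the optimisation in both its functional name and its basis set. The saddle point there has a 42.6 kcal/mol barrier in electronic energy above the reactant at its lowest located minimum at ωB97X-D/6-311+G(d,p)//B3LYP-D3(BJ)/def2-SVP in the gas phase. The whole step comes out with a 13.8 kcal/mol reaction energy in electronic energy between the separate, relaxed molecules of the two sides at ωB97X-D/6-311+G(d,p)//B3LYP-D3(BJ)/def2-SVP in the gas phase. Set against B3LYP-D3(BJ)/def2-SVP, ωB97X-D/6-311+G(d,p)//B3LYP-D3(BJ)/def2-SVP raises the barrier, counted from the reactant at its lowest located minimum, by 5.3 kcal/mol, both in electronic energy in the gas phase.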